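`C[CH:1]=[N+:6]=[N-:5].CS(=O)(=O)/[N:3]=[CH:2]/C`

The ring of five atoms in which the bonds change runs through C1, N6, N5, N3 and C2, and the reaction as drawn is `C[CH:1]=[N+:6]=[N-:5].CS(=O)(=O)/[N:3]=[CH:2]/C>>CS(=O)(=O)[N:3]1[N:5]=[N:6][C@H:1](C)[C@H:2]1C`.

The step drawn here, read from left to right, is a 1,3-dipolar cycloaddition of a diazo compound to an imine.

The diazo compound is diazoethane. Its carbon C1 carries a methyl group and is double-bonded to N6, the central nitrogen, which has a formal positive charge; the terminal nitrogen N5 has a formal negative charge. The imine is the methanesulfonyl imine of acetaldehyde. Its double bond joins C2, which carries a methyl group, to N3, which carries the methanesulfonyl group, and these two groups are drawn trans across C2-N3. The right side holds a single molecule, a triazoline: a five-membered ring with three nitrogens in a row, N3, N5 and N6, and two adjacent carbons, C1 and C2. Two bonds form: the new bond C1-C2 joins the two carbons, and the new bond N5-N3 joins the terminal nitrogen of the diazo group to the imine nitrogen. C1-N6 drops to a single bond, and C2-N3 drops to a single bond. The product is drawn with no formal charges. Both C1 and C2 are drawn as stereocentres in the product, each with its configuration specified.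

Energies, geometries and harmonic frequencies alike come from B3LYP-D3(BJ)/def2-SVP, gas phase; in this class two molecules become one; for both reaction energies the reactant side's energy is taken off the product side's: a difference between the separate, relaxed molecules of the two sides; each species counts as an ideal gas at 1 atm, 298.15 K. This step has an electronic reaction energy of -25.0 kcal/mol; in free energy it stands at -6.4 kcal/mol: a correction of +18.6 kcal/mol. Two molecules end as one, so free motion has turned into vibration: the entropy term alone comes to +15.1 kcal/mol; zero-point energy and thermal enthalpy make up the other +3.5 kcal/mol of the correction. For the 22,021 computed steps of whatever class in which two molecules become one, the largest with 28 non-hydrogen atoms, +18.1 kcal/mol is the median correction, and from +16.1 kcal/mol to +19.7 kcal/mol lie four in five; without a class to go by, the estimate is the electronic reaction energy plus 18.1 kcal/mol, give or take 2.0 kcal/mol. That count is mostly of cycloadditions, though, and a whole class of any kind can lie outside its margin, often at about 15 kcal/mol. The 68 steps counted for this class have their median correction at +18.6 kcal/mol, and four in five of the corrections lie between +17.5 kcal/mol and +19.5 kcal/mol; this step lies inside that range. On a further step of the class the estimate of the reaction energy in free energy is its electronic reaction energy plus 18.6 kcal/mol, give or take 1.1 kcal/mol, as far as that range reaches from the median; both margins are on the correction between the two kinds of energy, neither on the level's own error. For this step the count of molecules alone leads to -6.9 kcal/mol, the calculation to -6.4 kcal/mol: a gap of 0.5 kcal/mol, inside the count's margin of 2.0 kcal/mol. With the class's median, -25.0 kcal/mol plus 18.6 kcal/mol, the estimate for this step, -6.4 kcal/mol, meets the computed value to the tenth; on this step the class's rule is the closer of the two.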